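In `Cl[C:4]#[N+:9][N-:3]c1ccccc1` the carbon C4 carries a chlorine, the middle nitrogen N9 carries the formal positive charge, and N3 carries the formal negative charge and a phenyl ring. In `C[CH:1]=[CH2:5]` a methyl group sits on C1, while C5 is the unsubstituted methylene end.

What must happen to reach `C[C@H:1]1[C:4](Cl)=[N:9][N:3](c2ccccc2)[CH2:5]1`? C4-C1 forms and N3-C5 forms in the same step. The product contains a five-membered ring with the methyl group next to the chlorine-bearing carbon.

How high should the climb be? The forecaster reasoned that the phenyl group spreads out the negative charge and steadies the dipole, and it reasoned that this would make the climb somewhat harder. The forecaster judged that an alkene with only a methyl group would ask for some activation.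

How much energy should be set free? The forecaster expected a strongly downhill reaction, since two sigma bonds would replace two pi bonds. It reasoned that the new ring should cost next to nothing and that the dipole itself would start out rich in energy.

A convention is needed now: what follows is electronic energy at ωB97M-V/def2-TZVP on geometries from B3LYP-D3(BJ)/def2-SVP in the gas phase wherever nothing else is named, with each barrier counted from the separated molecules. For the saddle point the calculation finds a barrier of 4.2 kcal/mol in electronic energy above the separated molecules at ωB97M-V/def2-TZVP//B3LYP-D3(BJ)/def2-SVP in the gas phase. On the height of the climb: the blind forecast of 13.0 kcal/mol for the barrier in electronic energy above the separated molecules at ωB97M-V/def2-TZVP//B3LYP-D3(BJ)/def2-SVP in the gas phase was 8.8 kcal/mol too high. The two sides of the reaction are separated by a reaction energy in electronic energy between the separate, relaxed molecules of the two sides at ωB97M-V/def2-TZVP//B3LYP-D3(BJ)/def2-SVP in the gas phase that comes to -76.4 kcal/mol. The blind forecast of -52.0 kcal/mol for the reaction energy in electronic energy between the separate, relaxed molecules of the two sides at ωB97M-V/def2-TZVP//B3LYP-D3(BJ)/def2-SVP in the gas phase was 24.4 kcal/mol too high.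

What does the vibrational ground level do to this number? Going from electronic energy to electronic energy with zero-point energy at B3LYP-D3(BJ)/def2-SVP in the gas phase moves the barrier, counted from the separated molecules, by 0.9 kcal/mol, which counts as about the same. For the thermal step beyond it, going from electronic energy to enthalpy at B3LYP-D3(BJ)/def2-SVP in the gas phase moves the barrier, counted from the separated molecules, by 0.5 kcal/mol, which counts as about the same.

What does the free energy do? Going from electronic energy to free energy (harmonic, 1 atm) at B3LYP-D3(BJ)/def2-SVP in the gas phase raises the barrier, counted from the separated molecules, by 12.6 kcal/mol, and the result is a barrier of 16.8 kcal/mol in free energy (harmonic, 1 atm) above the separated molecules at ωB97M-V/def2-TZVP//B3LYP-D3(BJ)/def2-SVP in the gas phase.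

How are the softest vibrations handled? With the alternative treatment the same saddle point has a barrier of 17.7 kcal/mol in free energy (low modes after Grimme, 1 atm) above the separated molecules at ωB97M-V/def2-TZVP//B3LYP-D3(BJ)/def2-SVP in the gas phase.

Which standard state is meant? The standard state of a free energy for dissolved species takes each species at a concentration of one mole per litre in place of a gas at one atmosphere. With the harmonic treatment this convention yields a barrier of 15.0 kcal/mol in free energy (harmonic, 1 M) above the separated molecules at ωB97M-V/def2-TZVP//B3LYP-D3(BJ)/def2-SVP in the gas phase. Combined with the altered low modes, it leaves a barrier of 15.8 kcal/mol in free energy (low modes after Grimme, 1 M) above the separated molecules at ωB97M-V/def2-TZVP//B3LYP-D3(BJ)/def2-SVP in the gas phase.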